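`[H]/N=C/[C:2](N)([OH:8])[CH3:6].O=[C:3]=[NH:7]`

C2 in `[H]/N=C/[C:2](N)([OH:8])[CH3:6]` is a saturated carbon with four groups on it: the methyl group C6, the hydroxyl group O8-H8, an amino group and an iminomethyl group. C6 is a plain methyl carbon with three hydrogens, and it keeps all three throughout. The partner, `O=[C:3]=[NH:7]`, is isocyanic acid: C3 is double-bonded to an oxygen and to N7, and N7 bears one hydrogen of its own. The whole reaction as drawn: `[H]/N=C/[C:2](N)([OH:8])[CH3:6].O=[C:3]=[NH:7]>>[H]/N=C/[C:2](N)=[O:8].O=[C:3]([NH2:7])[CH3:6]`. Its class: steps of two public data sets, computed anew, in which bonds between the same elements form, break and change their order in the same pattern.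

Note for later: six atoms react, namely C2, C6, C3, N7, H8 and O8. The amino group and the iminomethyl group on C2 are bystanders as drawn, and none of their bonds changes. The same goes for the oxygen on C3, whose double bond to C3 stays as drawn.

Two bonds break. C6-C2 breaks, which takes the methyl group off C2, and H8-O8 breaks, which takes the hydroxyl hydrogen off O8. Two bonds form. C6-C3 forms, which puts the methyl group on the carbon of the partner, and N7-H8 forms, which puts that hydrogen on the partner's nitrogen. Two further bonds change order only: C2-O8 rises to a double bond and C3-N7 drops to a single bond. At the saddle point the six reacting atoms form a ring, running C2, C6, C3, N7, H8, O8 and back to C2.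

New in the products: `[H]/N=C/[C:2](N)=[O:8]` is an amide, with C2 now bearing the carbonyl oxygen O8 beside its amino and iminomethyl groups. `O=[C:3]([NH2:7])[CH3:6]` is acetamide, with C3 now bearing the methyl group C6, and N7 now bearing two hydrogens, the former H8 among them.

Barriers from the separated molecules, in electronic energy, in the gas phase, on geometries optimised at B3LYP-D3(BJ)/def2-SVP. Between M06-2X/def2-TZVP and ωB97M-V/def2-TZVP this step's barrier moves by +0.9 kcal/mol: from 62.5 kcal/mol to 63.4 kcal/mol. Eight of ten of the 130 steps of its class computed alike show a move between -0.6 kcal/mol and +1.4 kcal/mol, with a median of +0.6 kcal/mol: this step lies inside that span. For a next step of this class computed alike: add the class's median to the barrier at M06-2X/def2-TZVP and allow for 1.2 kcal/mol: in eight of ten or more of these steps the sum lay that near the barrier at ωB97M-V/def2-TZVP. For this step the sum is 63.1 kcal/mol and the barrier at ωB97M-V/def2-TZVP 63.4 kcal/mol: 0.3 kcal/mol apart, within the allowance; without the median added the miss is 0.9 kcal/mol; this step is one of the 130 steps counted.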